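Four bonds have to be made or broken in `[BH3-:1][NH3+:4].C/[N:7]=[CH:9]/c1ccccc1Cl>>[BH2:1][NH2:4].C[NH:7][CH2:9]c1ccccc1Cl`: H4-N7, H1-C9, H4-N4 and B1-H1.

As drawn, from left to right, this step is a transfer of two hydrogens from an amine borane to an imine.

What stands on the left? One molecule is ammonia borane, with B1 and N4 joined by a single bond. B1 carries three hydrogens, H1 among them, and a formal negative charge. N4 carries three hydrogens, H4 among them, and a formal positive charge. The other molecule is the imine. Its N7 bears a methyl group and is double-bonded to C9, and C9 bears one hydrogen and a benzene ring. That ring has a chlorine on the carbon next to the one joined to C9.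

What stands on the right? One product is an aminoborane: B1 and N4 each carry two hydrogens, and neither atom bears a formal charge. The other is an amine: N7 carries the methyl group, the former H4 and C9, while C9 carries the former H1, its own hydrogen and the chlorinated ring.

Which bonds are new, and which are gone? H4 passes from N4 to N7, and H1 passes from B1 to C9. H4-N7 and H1-C9 are new on the product side; H4-N4 and B1-H1 are gone. C9-N7 drops to a single bond.

Both levels are run on one set of geometries, from B3LYP-D3(BJ)/def2-SVP; a reaction energy is the difference between the separate, relaxed molecules of the two sides; electronic energies in the gas phase are used throughout. This step's reaction energy is -27.5 kcal/mol at M06-2X/def2-TZVP and -26.6 kcal/mol at ωB97M-V/def2-TZVP: the reaction energy shifts by +0.9 kcal/mol. Among the 127 steps counted for this class, the same change of level shifts the reaction energy by +1.2 kcal/mol in the median, by +0.8 kcal/mol to +1.6 kcal/mol in eight of ten; among those counted, this step lies inside that span. With a further step of this class in hand, the estimate of the reaction energy at ωB97M-V/def2-TZVP is the value at M06-2X/def2-TZVP plus 1.2 kcal/mol, allowing 0.4 kcal/mol (how far that span reaches from its median); the margin is on the shift between the two levels alone, not on how accurate either level is. On this step: -27.5 kcal/mol plus 1.2 kcal/mol gives -26.3 kcal/mol; at ωB97M-V/def2-TZVP the calculation gives -26.6 kcal/mol, 0.3 kcal/mol away, inside the margin.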